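Let us put `Nc1cocc1N` on the board beside `NC1=C(N)[C@@H]2O[C@H]12` and begin where the forecaster began. The forecaster thought first of a ring closure across the oxygen, in which the carbon atoms next to the oxygen would be pulled toward each other. The forecaster reasoned that the stabilisation of the flat five-membered ring would have to be given up. It reasoned that the two amino groups should make this cost somewhat smaller. The forecaster judged that the bicyclic skeleton would be a costly one to build, and that the diamino-substituted double bond should give little back. The forecaster concluded that the product would lie high above the reactant, and that the barrier should lie higher still. The forecaster argued that the two carbons would have to pyramidalise and the oxygen would have to move out of the way, and it thought that this price should fall due while the new bond was still weak. The forecaster inferred that the transition state should look like the product, and it expected the forming contact to be already short there.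

Now we read the drawing for ourselves. The labelled scheme is `N[c:3]1[cH:8]o[cH:6][c:9]1N>>N[C:3]1=[C:9](N)[C@@H:6]2O[C@@H:8]21`. C6 and C8 are the two ring carbons bonded to oxygen, and C3 and C9 each carry an amino group. C6-C8 forms, so a three-membered ring with the oxygen and a four-membered carbon ring share that new bond. C9-C6 and C3-C8 each drop to a single bond in the drawn product, and C9-C3 rises to a double bond. No bond breaks.

Where does the saddle point sit along that closing contact? We note that the path runs in one stage, and the saddle point carries a single imaginary frequency of 684i cm-1. The optimised structure there has C6-C8 at 1.97 Å at the transition state, against C6-C8 at 1.46 Å at the product end of the path. On that distance, the blind forecast of 1.95 Å for C6-C8 at the transition state was 0.02 Å too short, which counts as a hit.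

Next we ask how much bond this contact holds, and for that we need a convention: bond orders are Wiberg bond orders in the IAO basis and charges are IAO charges, at B3LYP-D3(BJ)/def2-SVP. The calculation finds a bond order of 0.49 for C6-C8 at the transition state, and C6-C8 has covered 43% of the way to its product bond order. Around the carbon frame we see a bond order of 0.98 for C9-C6, a bond order of 1.08 for C3-C8 and a bond order of 1.49 for C9-C3. The two ends of the new bond differ in charge. C6 goes from -0.06 e on C6 at the reactant end of the path to -0.25 e on C6 at the transition state. C8 goes from -0.05 e on C8 at the reactant end of the path to 0.18 e on C8 at the transition state. As for the place of the saddle point along the path, the blind forecast that the transition state would be late does not hold: the transition state is central.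

That leaves the energies, and again a convention comes before them: barriers are counted from the minimum at the reactant end of the path; unless something else is named they are given in electronic energy, in the gas phase, at ωB97M-V/def2-TZVP//B3LYP-D3(BJ)/def2-SVP. Between the two minima we have a reaction energy in electronic energy between the minima at the two ends of the path at ωB97M-V/def2-TZVP//B3LYP-D3(BJ)/def2-SVP in the gas phase that comes to 56.5 kcal/mol. For the height of the saddle point across the three methods, the barrier in electronic energy above the minimum at the reactant end of the path in the gas phase, always with the saddle point and the minima on both sides as optimised at B3LYP-D3(BJ)/def2-SVP, comes to 96.5 kcal/mol at B3LYP-D3(BJ)/def2-SVP, 96.1 kcal/mol at M06-2X/def2-TZVP and 94.6 kcal/mol at ωB97M-V/def2-TZVP. The blind forecast of 60.0 kcal/mol for the barrier in electronic energy above the minimum at the reactant end of the path at ωB97M-V/def2-TZVP//B3LYP-D3(BJ)/def2-SVP in the gas phase was 34.6 kcal/mol too low.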